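`CC(C)/[CH:6]=[S+:8]/[O-:2].C[C:3]#[C:9]CC#N`

Two bonds have to be made, C6-C3 and O2-C9, and the drawing I work from is `CC(C)/[CH:6]=[S+:8]/[O-:2].C[C:3]#[C:9]CC#N>>CC(C)[C@H:6]1[S:8][O:2][C:9](CC#N)=[C:3]1C`. I take the left side atom by atom. C6 carries an isopropyl group and one hydrogen. C6 is drawn double to S8. S8 holds the positive charge and carries O2, which holds the negative charge. That gives me a chain of three atoms, C6, S8 and O2, with a new bond to make at each end. Now the alkyne. C3 and C9 are joined by a triple bond. C3 carries a methyl group. C9 carries a methylene group, and that methylene carries the cyano group. The cyano group is drawn alike on both sides, so I set it aside.

Then the right side. C3 ends up bonded to C6, and C9 ends up bonded to O2. The product has a five-membered ring. I walk round it: C6, S8, O2, C9, C3, and back to C6. The drawing changes elsewhere too. C6-S8 drops to a single bond. C3-C9 is drawn triple on the left and double on the right. The charges on S8 and O2 are gone on the right.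

As drawn, from left to right, this step is a 1,3-dipolar cycloaddition of a sulfine (a thiocarbonyl oxide) to an alkyne. This sulfine has two forms, and this step starts from the one with the larger group on carbon across from the oxygen; its barrier and reaction energy count from that form alone.

Now I need the path itself, and a ruler for it. Energies are given in electronic energy at B3LYP-D3(BJ)/def2-SVP in the gas phase and a barrier is counted from the complex of the two partners, unless something else is named. Bond orders are Wiberg bond orders in the IAO basis. The path runs in one stage. C6-C3 and O2-C9 are the bonds I watch, and I read their lengths and orders at each stop. 23% into the stretch of the path in which the bonds change, the electronic energy at B3LYP-D3(BJ)/def2-SVP in the gas phase stands at 15.7 kcal/mol above the complex of the two partners; C6-C3 is 2.46 Å long (bond order 0.16), O2-C9 is 2.30 Å long (0.14).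

The next thing I want is the top of the climb. Where does the transition state lie? The transition state is reached at 39% of the stretch of the path in which the bonds change. How high does it stand? The climb comes out as a barrier of 18.3 kcal/mol in electronic energy above the complex of the two partners at B3LYP-D3(BJ)/def2-SVP in the gas phase. Beside it I put a barrier of 25.5 kcal/mol in electronic energy above the complex of the two partners at ωB97M-V/def2-TZVP//B3LYP-D3(BJ)/def2-SVP in the gas phase. That settles the height. Now the bond changes at that saddle point. How far have they come? Judged by how far the bond changes have come at the transition state, 30% on average (under 40% early, over 60% late), the transition state is early; the per cent of the stretch says where it lies on the way, which is another measure.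

On the product side of the barrier I look at C6-C3 and O2-C9 again. 96% into the stretch of the path in which the bonds change, the electronic energy at B3LYP-D3(BJ)/def2-SVP in the gas phase stands at 33.3 kcal/mol below the complex of the two partners; C6-C3 is 1.63 Å long (bond order 0.95), O2-C9 is 1.44 Å long (0.98). The point at 96% of that stretch is not the path's end: its energy stands 23.3 kcal/mol above the minimum at the product end of the path. The step has a reaction energy of -56.6 kcal/mol in electronic energy between the minima at the two ends of the path at B3LYP-D3(BJ)/def2-SVP in the gas phase. The def2-SVP basis is too small for the bonds of oxidised sulfur. With the geometries unchanged, a better level, ωB97M-V/def2-TZVP, gives this step a reaction energy of -47.7 kcal/mol.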